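Which groups sit on the reacting atoms? The step is `O=C[C@H:1]([F:5])[CH2:6][SiH3:8]>>O=C[CH:1]=[CH2:6].[F:5][SiH3:8]`. C1 bears the fluorine F5 and a formyl group, and its neighbour C6 bears the silyl group whose silicon is Si8. Read across the arrow, the Si8-F5 bond forms, the Si8-C6 bond breaks, the C1-F5 bond breaks, and C6-C1 rises to a double bond. The step drawn here, read from left to right, is a four-centre beta-elimination of a 2-substituted ethylsilane.

What has to be known next is how hard this should be. The forecaster reasoned that the carbon-fluorine bond was strong and poorly polarizable. It thought that the geometry of the transition state would be costly, even with electrophilic silicon pulling on the fluorine. The forecaster argued that the silyl group would help as positive character developed at C1, but it expected the formyl group to oppose that help. And the balance of bonds? The forecaster judged that the new silicon-fluorine bond would be far stronger than the silicon-carbon bond lost. It concluded that this gain should outweigh trading a carbon-fluorine bond for a conjugated double bond.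

Before any number counts, its terms need fixing: unless something else is named, an energy here is an electronic energy at ωB97M-V/def2-TZVP on geometries from B3LYP-D3(BJ)/def2-SVP in the gas phase, and a barrier is counted from the reactant at its lowest located minimum. The calculation arrives at a 35.7 kcal/mol barrier in electronic energy above the reactant at its lowest located minimum at ωB97M-V/def2-TZVP//B3LYP-D3(BJ)/def2-SVP in the gas phase. For the height of this saddle point, the blind forecast of 37.0 kcal/mol for the barrier in electronic energy above the reactant at its lowest located minimum at ωB97M-V/def2-TZVP//B3LYP-D3(BJ)/def2-SVP in the gas phase lies 1.3 kcal/mol over the calculated value and counts as a hit.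

But is bare electronic energy the right quantity to ask about? Zero-point energy is the energy of vibration that a molecule retains in its lowest vibrational state. With that term included there stands a 34.2 kcal/mol barrier in electronic energy with zero-point energy above the reactant at its lowest located minimum at ωB97M-V/def2-TZVP//B3LYP-D3(BJ)/def2-SVP in the gas phase. What does enthalpy say? Here the answer is a 34.2 kcal/mol barrier in enthalpy above the reactant at its lowest located minimum at ωB97M-V/def2-TZVP//B3LYP-D3(BJ)/def2-SVP in the gas phase. And free energy? The harmonic treatment brings a 34.3 kcal/mol barrier in free energy (harmonic, 1 atm) above the reactant at its lowest located minimum at ωB97M-V/def2-TZVP//B3LYP-D3(BJ)/def2-SVP in the gas phase. A different treatment of the low modes brings a 34.4 kcal/mol barrier in free energy (low modes after Grimme, 1 atm) above the reactant at its lowest located minimum at ωB97M-V/def2-TZVP//B3LYP-D3(BJ)/def2-SVP in the gas phase. Does the standard state matter? The change of standard state brings a 34.3 kcal/mol barrier in free energy (harmonic, 1 M) above the reactant at its lowest located minimum at ωB97M-V/def2-TZVP//B3LYP-D3(BJ)/def2-SVP in the gas phase, and with the low modes treated the other way comes a 34.4 kcal/mol barrier in free energy (low modes after Grimme, 1 M) above the reactant at its lowest located minimum at ωB97M-V/def2-TZVP//B3LYP-D3(BJ)/def2-SVP in the gas phase.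

From which point is the climb counted? The minimum at the reactant end of the path is a starting point of its own, and from it comes a 34.9 kcal/mol barrier in electronic energy above the minimum at the reactant end of the path at ωB97M-V/def2-TZVP//B3LYP-D3(BJ)/def2-SVP in the gas phase.

Where does the step lead? The path closes with a -18.4 kcal/mol reaction energy in electronic energy between the minima at the two ends of the path at ωB97M-V/def2-TZVP//B3LYP-D3(BJ)/def2-SVP in the gas phase. Beside it stands a -15.4 kcal/mol reaction energy in electronic energy between the minima at the two ends of the path at B3LYP-D3(BJ)/def2-SVP in the gas phase. Third comes a -16.5 kcal/mol reaction energy in electronic energy between the separate, relaxed molecules of the two sides at ωB97M-V/def2-TZVP//B3LYP-D3(BJ)/def2-SVP in the gas phase. The blind forecast of -21.0 kcal/mol for the reaction energy in electronic energy between the separate, relaxed molecules of the two sides at ωB97M-V/def2-TZVP//B3LYP-D3(BJ)/def2-SVP in the gas phase lies 4.5 kcal/mol under the calculated value.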